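The forecaster could see the two structures, the bonds that change, the level and the medium. It could see no number from the calculation. I start where it started, with the drawings. Partner A is `C[c:10]1[n:11][n:6][cH:2][n:5][n:3]1`, which bears C2, N3, N5, N6, C10 and N11, and partner B is `O=[N+]([O-])/[CH:8]=[CH:7]/C(F)(F)F`, which bears C7 and C8.

I read off what is there. Partner A is a six-membered ring with four nitrogens. C10 bears the methyl group and C2 bears a hydrogen. Two nitrogens separate C10 from C2 on each side of the ring. In partner B, C8 bears the nitro group and C7 bears the trifluoromethyl group. Two bonds form, C10-C7 and C2-C8. N3-N5 and N11-N6 each rise to a double bond, and C7-C8 drops to a single bond. The product has C10 and C2 as bridgeheads, linked by three two-atom bridges: N3-N5, N11-N6 and C7-C8. I commit to that reading.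

Now the forecaster's reasoning, in short. It reasoned that partner A should pair best with an electron-rich alkene. The forecaster thought the nitro and trifluoromethyl groups would pull down the occupied orbital of partner B. It expected a weak donor-acceptor interaction and a barrier above that of a matched pair. Then came the two new bonds. The forecaster thought the unsubstituted C2 the more electrophilic site. It expected C8 to be the better donor end. It reasoned that the substituents on C10 and C7 should repel each other. It expected C2-C8 to be the shorter forming bond and C10-C7 to trail. Last came the look of the transition state. It reasoned that a mismatched pair should give a transition state neither very early nor very product-like. It concluded that the transition state should be central.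

Now to the calculation. I look for the saddle point. The optimised structure has a single imaginary frequency of 473i cm-1. As for the route as a whole, the path has a single stage.

Next I need a height. Barriers are counted from the complex of the two partners; unless something else is named they are given in free energy (low modes after Grimme, 1 atm), in the gas phase, at ωB97M-V/def2-TZVP//B3LYP-D3(BJ)/def2-SVP. As a first mark I take a barrier of 14.0 kcal/mol in electronic energy above the separated molecules at B3LYP-D3(BJ)/def2-SVP in the gas phase. The height I want to judge is a barrier of 27.3 kcal/mol in free energy (low modes after Grimme, 1 atm) above the complex of the two partners at ωB97M-V/def2-TZVP//B3LYP-D3(BJ)/def2-SVP in the gas phase. The blind forecast of 26.0 kcal/mol for the barrier in free energy (low modes after Grimme, 1 atm) above the complex of the two partners at ωB97M-V/def2-TZVP//B3LYP-D3(BJ)/def2-SVP in the gas phase came out 1.3 kcal/mol too low, which counts as a hit.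

I look at the other end of the path. The step carries a reaction energy in free energy (low modes after Grimme, 1 atm) between the minima at the two ends of the path at ωB97M-V/def2-TZVP//B3LYP-D3(BJ)/def2-SVP in the gas phase that comes to -13.5 kcal/mol.

What does the bending of the two partners cost at the saddle point? The electronic distortion energy of partner A at B3LYP-D3(BJ)/def2-SVP in the gas phase, 19.9 kcal/mol, is larger than that of partner B, 14.6 kcal/mol. Against that stands an electronic interaction energy of -20.4 kcal/mol between the two distorted partners at the transition state at B3LYP-D3(BJ)/def2-SVP in the gas phase.

I turn to the frontier orbitals. The gap from the HOMO of partner A to the LUMO of partner B at B3LYP-D3(BJ)/def2-SVP, 3.2 eV, is smaller than the gap from the HOMO of partner B to the LUMO of partner A at B3LYP-D3(BJ)/def2-SVP, 5.7 eV.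

Now the geometry of the new bonds. I start at C2. The saddle point has a C2-C8 distance of 2.09 Å at the transition state. The forecast of 2.20 Å for C2-C8 came out 0.11 Å too long, which counts as a hit.

Then I go to C10. Here the structure has a C10-C7 distance of 2.20 Å. The forecast of 2.45 Å for C10-C7 came out 0.25 Å too long.

For scale, the path ends with a C2-C8 distance of 1.54 Å at the product end of the path and a C10-C7 distance of 1.56 Å.

Lengths are one view of the saddle point. Bond orders are another. By bond order is meant the Wiberg bond order in the IAO basis, by charge the IAO charge, at B3LYP-D3(BJ)/def2-SVP. I begin with the new bonds. The bond order of C10-C7 at the transition state, 0.35, and that of C2-C8, 0.38, are about the same.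

I go round the ring of partner A. At C10 I find C10-N3 with a bond order of 1.21 at the transition state and C10-N11 with a bond order of 1.21. At C2 I find N5-C2 with a bond order of 1.21 and N6-C2 with a bond order of 1.24. The nitrogen pairs show N3-N5 with a bond order of 1.63 and N11-N6 with a bond order of 1.61. On the alkene side I find C7-C8 with a bond order of 1.44.

How far have the new bonds come? C10-C7 has covered 38% of the way to its product bond order, and C2-C8 has covered 41% of the way to its product bond order. The two forming bonds have made 39% of their change in bond order on average. The blind forecast that the transition state would be central does not hold: the transition state is early.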